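`COC(=O)[C:7](C)=[N+:8]=[N-:4].C/[N:1]=[CH:9]/CC(F)F`

Five atoms make up the ring in which the bonds change: C7, N8 and N4 on one side, N1 and C9 on the other. The reaction as drawn is `COC(=O)[C:7](C)=[N+:8]=[N-:4].C/[N:1]=[CH:9]/CC(F)F>>COC(=O)[C@:7]1(C)[N:8]=[N:4][N:1](C)[C@H:9]1CC(F)F`. As drawn, from left to right, this step is a 1,3-dipolar cycloaddition of a diazo compound to an imine.

In the diazo compound, C7 carries a methyl group and the ester group and is bonded to N8, which is bonded in turn to the terminal nitrogen N4. As drawn, N8 bears the formal positive charge and N4 the formal negative charge. In the imine, N1 carries a methyl group and is double-bonded to C9. C9 carries a hydrogen and a methylene group joined to a carbon with two fluorine atoms.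

Two bonds form across the ring: C7-C9 is one new bond and N4-N1 is the other. C7-N8 drops to a single bond, and C9-N1 drops to a single bond. In the product, N8 and N4 stand joined by a double bond, and C7 and C9 are ring carbons that keep their substituents. The carbonyl group on C7 is s-trans in the transition state, with its oxygen on the side of its bond to C7 away from the double bond C7-N8.

Energies and bond orders now come in, and both need their terms. Here energies are given in electronic energy at B3LYP-D3(BJ)/def2-SVP in the gas phase and a barrier is counted from the complex of the two partners, unless something else is named. Likewise, by bond order is meant the Wiberg bond order in the IAO basis, by charge the IAO charge.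

The pairs to watch are C7 with C9 and N4 with N1. For these two pairs, at 26% of the stretch of the path in which the bonds change, the electronic energy at B3LYP-D3(BJ)/def2-SVP in the gas phase is 23.0 kcal/mol above the complex of the two partners, with C7-C9 at 2.28 Å (bond order 0.23), N4-N1 at 2.23 Å (0.18).

Where along the path does the transition state lie? The transition state is reached at 43% of the stretch of the path in which the bonds change.

How high does this saddle point stand? The calculation gives a barrier of 27.3 kcal/mol above the complex of the two partners, in electronic energy at B3LYP-D3(BJ)/def2-SVP in the gas phase. Beside it stands a barrier of 28.5 kcal/mol above the complex of the two partners, in electronic energy at ωB97M-V/def2-TZVP//B3LYP-D3(BJ)/def2-SVP in the gas phase.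

How far have the two forming bonds come at this saddle point? Early or late is judged here by the bond orders: on average the two forming bonds have come 42% of their way at the transition state (early under 40%, late over 60%), which makes it central; the place on the way, in per cent of the stretch, is a second measure.

The path runs in one stage. Turn again to C7 with C9 and N4 with N1: at 76% of the stretch of the path in which the bonds change, the electronic energy at B3LYP-D3(BJ)/def2-SVP in the gas phase is 10.2 kcal/mol above the complex of the two partners, with C7-C9 at 1.65 Å (bond order 0.89), N4-N1 at 1.70 Å (0.81). The point at 76% of that stretch is not the path's end: its energy stands 16.3 kcal/mol above the minimum at the product end of the path. The calculation finds a -6.1 kcal/mol reaction energy between the minima at the two ends of the path, in electronic energy at B3LYP-D3(BJ)/def2-SVP in the gas phase.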